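How far along its path does the saddle point of this step lie, and where does that place it among the steps of its class?

At the reactant end of the path, before any bond has started to change, the molecule is `O=[S:3]1(=O)[CH2:8][CH:7]=[C:4](c2ccccc2Cl)[CH2:2]1`. Its ring has five members: S3, C8, C7, C4 and C2. S3 is the ring's sulfur and carries two oxygen atoms, each doubly bonded, so the ring is a cyclic sulfone. C8 and C2 are methylene carbons, each bonded to S3. C7 carries one hydrogen and C4 carries none, and C7-C4 is the one carbon-carbon double bond of the ring. On C4 sits a phenyl ring with a chlorine on the carbon next to the point of attachment. The reaction as drawn is `O=[S:3]1(=O)[CH2:8][CH:7]=[C:4](c2ccccc2Cl)[CH2:2]1>>O=[S:3]=O.Clc1ccccc1[C:4]([CH:7]=[CH2:8])=[CH2:2]`. The step drawn here, read from left to right, is a cheletropic loss of sulfur dioxide from a 3-sulfolene to a diene.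

Read by its labels, the sulfur leaves the ring with both of its oxygen atoms as `O=[S:3]=O`, and the four ring carbons remain as the open chain of `[CH2:8]=[CH:7][C:4](=[CH2:2])c1ccccc1Cl`. C8-S3 breaks, and C2-S3 breaks. These two bonds run to the same sulfur. No bond forms between atoms that were unbonded in the reactant. C8-C7 rises to a double bond, C4-C2 rises to a double bond, and C7-C4 drops to a single bond. Along the chain the atoms run C2, C4, C7, C8, with a double bond at each end and a single bond in the middle.

Now the groups at the reacting atoms. C2 and C8 end as terminal methylene groups, each with its two hydrogens. C7 keeps its one hydrogen. C4 keeps the chlorophenyl group, which therefore stands on an inner carbon of the diene. The chlorine sits on the aryl ring, and the bond from C4 to that ring is the same in both drawings. The two carbons that part from the sulfur have different neighbours: C2 is bonded to C4, which bears the aryl group, and C8 is bonded to C7, which bears a hydrogen. The two breaking bonds, C8-S3 and C2-S3, are thus different bonds, and they are the ones to watch along the path.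

Counted from the minimum at the reactant end of the path, the energies are electronic, at B3LYP-D3(BJ)/def2-SVP in the gas phase; how far a bond has come is measured by the share made of its change in Wiberg bond order from end to end of the path. The barrier comes to 19.3 kcal/mol, the reaction energy to +3.4 kcal/mol. The saddle point has C8-S3 at 2.44 Å (bond order 0.29) and C2-S3 at 2.18 Å (bond order 0.42). On the mean the two breaking bonds have come 54% of their way at the saddle point; the 408 steps of its class computed alike show a median of 54%, eight of ten between 50% and 58%: this step lies inside that span. Of these steps the half with a reaction energy of +1.1 kcal/mol or under has its saddle points at a median of 54%, the other half at 55%: within a point of each other: in this class the two halves do not part; this step is of the half with the higher reaction energies. From class to class: of the 87 classes computed alike, the third whose median reaction energies are the most downhill (-107.9 kcal/mol to -31.5 kcal/mol) has its classes' saddle points at a median of 27%, the middle third 39%, the third at the uphill end (-9.5 kcal/mol to +39.7 kcal/mol) 51%; this step's class, at +1.1 kcal/mol, is of the last third; for related steps textbooks know this direction, the more downhill the earlier the saddle point, as the Hammond postulate. In this step's class the bonds have come within 4 points of the class's median in eight of ten or more of the steps: so much to allow for on a next step of the class. B3LYP-D3(BJ)/def2-SVP puts this step's barrier too low: on the same geometries ωB97M-V/def2-TZVP gives 33.4 kcal/mol. For steps of this kind ωB97M-V/def2-TZVP puts the reaction energy about 13 kcal/mol higher than B3LYP-D3(BJ)/def2-SVP does, which would make it about +16 kcal/mol for this step. At ωB97M-V/def2-TZVP the median reaction energy for this step's class would be about +14 kcal/mol in place of +1.1 kcal/mol.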